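`F[B-:6](F)([CH2:9][CH:2]=[CH2:1])[N+:5](Cc1cccnc1)=[CH2:7]`

Two fluorine atoms and an allyl group sit on the boron atom B6 in the step `F[B-:6](F)([CH2:9][CH:2]=[CH2:1])[N+:5](Cc1cccnc1)=[CH2:7]>>F[B:6](F)[N:5](Cc1cccnc1)[CH2:7][CH2:1][CH:2]=[CH2:9]`, and the methylene carbon C7 stands double-bonded to the neighbouring nitrogen N5. The step drawn here, read from left to right, is a transfer of the allyl group from boron to the imine carbon within the adduct of an allylborane with an imine, over a ring of six, giving an aminoborane. On the reactant side stands one molecule, overall neutral, in which B6 bears a formal negative charge and N5 a formal positive charge, the two atoms being joined by a single bond. The allyl group is attached to B6 through its methylene carbon C9, and its double bond joins C2 to the terminal methylene carbon C1. N5 also bears a methylene group that links it to a pyridine ring, at the ring position meta to the pyridine nitrogen. The product side likewise holds one molecule, and in it neither B6 nor N5 bears a formal charge. B6 is bonded to four atoms on the reactant side and to three on the product side. The new bond is C1-C7, between the terminal carbon of the allyl group and the imine carbon, and the bond that breaks is C9-B6. C1-C2 drops to a single bond, C2-C9 rises to a double bond, and N5-C7 drops to a single bond. N5 now bears a chain of four carbons, C7, C1, C2 and C9, with its double bond at the end, between C2 and C9. The ring of six named in the class consists of C1, C2, C9, B6, N5 and C7. A single level serves throughout, B3LYP-D3(BJ)/def2-SVP in the gas phase, for geometries and harmonic frequencies too; each reaction energy is the difference between the reactant and the product, each at its lowest located minimum: what the product side has, less what the reactant side has; the class is one in which one molecule becomes another. In electronic energy the reaction energy is -24.1 kcal/mol, with zero-point energy -22.2 kcal/mol: this step's correction comes to +1.9 kcal/mol. Every vibration keeps some energy even at absolute zero, its zero-point energy, and the correction is the change of that energy; as many molecules leave as entered, and what changes is how stiff the vibrations are. Taking every class together, over 17,607 computed steps in which one molecule becomes another, none larger than 26 non-hydrogen atoms, the corrections have their median at 0.0 kcal/mol; -0.9 kcal/mol to +1.9 kcal/mol holds four in five; without a class to go by, the rule by the count of molecules gives the estimate: the electronic reaction energy itself, with a margin of 1.9 kcal/mol. Counting this class alone, 192 steps give a median correction of +1.8 kcal/mol, four in five between +1.5 kcal/mol and +2.1 kcal/mol; this step lies inside that range. For a further step of the class: add 1.8 kcal/mol to its electronic reaction energy to obtain the one with zero-point energy; margin 0.3 kcal/mol (how far that range reaches from its median: at least four in five of the counted steps stay within that margin); neither margin says how accurate a reaction energy is at this level: each measures the spread of the correction. This step by the count of molecules: -24.1 kcal/mol unchanged, against -22.2 kcal/mol from the calculation, a gap of 1.9 kcal/mol, inside the count's margin of 1.9 kcal/mol. By the class's rule the estimate is -24.1 kcal/mol plus 1.8 kcal/mol, or -22.3 kcal/mol: a gap of 0.1 kcal/mol to the computed -22.2 kcal/mol, inside that rule's margin of 0.3 kcal/mol; of the two the class's rule lands nearer.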